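Notes to self, the ethyl member first, then the ethoxycarbonyl member: `CC[C:4]1=[CH:5][S:7][C:1](C)(C)[CH:8]=[CH:2]1>>CC/[C:4]([CH:5]=[S:7])=[CH:2]/[CH:8]=[C:1](C)C` and `CCOC(=O)[C:4]1=[CH:5][S:7][C:1](C)(C)[CH:8]=[CH:2]1>>CCOC(=O)/[C:4]([CH:5]=[S:7])=[CH:2]/[CH:8]=[C:1](C)C`.

Each of the two reactions drawn here, read from left to right, is a six-electron ring opening of a 2H-thiopyran, in which the bond from sulfur to the saturated ring carbon breaks, to an open-chain thiocarbonyl compound with a cis middle double bond.

One change between the two structures: the group on C4, ethyl in the ethyl member, ethoxycarbonyl in the ethoxycarbonyl member. All other atoms are drawn alike. Each reactant has a six-membered ring with one sulfur atom in it. Walking round from S7: C1, C8, C2, C4, C5, back to S7. C1 is the saturated carbon and carries two methyl groups; C8-C2 and C4-C5 are the ring double bonds. Exactly one bond breaks, S7-C1, and none forms. Along the ring, as drawn, S7-C5 rises to a double bond, C1-C8 rises to a double bond, C2-C4 rises to a double bond, C8-C2 drops to a single bond and C4-C5 drops to a single bond. The changed group sits on C4, which is neither end of the breaking bond but is an atom with two of its own bonds changing, C2-C4 and C4-C5. C5 stands between C4 and S7; C2 and C8 stand between C4 and C1. In each product the ring is gone: C5 keeps its hydrogen and is the thiocarbonyl carbon, double-bonded to S7, and C1 closes the other end of the chain with its two methyl groups.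

Two barriers that lie 1.0 kcal/mol or less apart count as too close to call; the zero of both barriers is the reactant at its lowest located minimum; one set of geometries, from B3LYP-D3(BJ)/def2-SVP, serves both kinds of energy, and the harmonic frequencies come from there too; every barrier below is computed at B3LYP-D3(BJ)/def2-SVP in the gas phase; for the free energies every molecule counts as an ideal gas at 1 atm and 298.15 K.

In electronic energy the barrier is 24.5 kcal/mol for the ethyl member and 23.2 kcal/mol for the ethoxycarbonyl member, a gap of 1.3 kcal/mol with the ethoxycarbonyl member as the lower.

The barriers in free energy are 22.8 kcal/mol for the ethyl member and 21.6 kcal/mol for the ethoxycarbonyl member: the two lie 1.2 kcal/mol apart, and the ethoxycarbonyl member has the lower barrier.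

The barriers move by -1.7 kcal/mol for the ethyl member and by -1.6 kcal/mol for the ethoxycarbonyl member between electronic energy and free energy; the gap between the two, counted as the ethoxycarbonyl member's barrier less the ethyl member's, changes from -1.3 kcal/mol to -1.2 kcal/mol, by 0.1 kcal/mol.

With 263 pairs of 242 reactions of this class counted, the same change of the kind of energy moves a barrier by 1.6 kcal/mol in the median and a pair's gap by 0.2 kcal/mol, sizes without sign; eight of ten gaps move by 0.7 kcal/mol or less; 160 of the pairs have a gap that is called in electronic energy: in free energy the order is kept in 150 of these, turned round in none and too close to call in 10; this pair is one of those counted.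

Should a further pair of this class come up, the gap in free energy is usually found within 0.7 kcal/mol of the gap in electronic energy; the barriers themselves move at least twice as far: 1.6 kcal/mol in the median against 0.2 kcal/mol; how true the harmonic treatment is lies outside these numbers.

This pair's own move of the gap, 0.1 kcal/mol, lies within the 0.7 kcal/mol that covers eight cases of ten; and the order stands: the lower barrier is the ethoxycarbonyl member's in electronic energy and in free energy.

How often such an estimate holds was counted on some computed cases of the class; for further cases it may hold less often.

Outside that comparison, on the same geometries, the more reliable ωB97M-V/def2-TZVP gives electronic barriers of 32.9 kcal/mol for the ethyl member and 30.9 kcal/mol for the ethoxycarbonyl member.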